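On seeing `CS(=O)(=O)[N:7]=[N+:3]=[N-:8].c1cc([C:2]#[CH:4])co1>>CS(=O)(=O)[n:7]1[n:3][n:8][cH:4][c:2]1-c1ccoc1` the forecaster thought of an azide closing onto a terminal alkyne to build a new ring in a single move. The step drawn here, read from left to right, is a 1,3-dipolar cycloaddition of an azide to an alkyne. Partner A is `CS(=O)(=O)[N:7]=[N+:3]=[N-:8]`, which bears N3, N7 and N8, and partner B is `[CH:4]#[C:2]c1ccoc1`, which bears C2 and C4. The product is `CS(=O)(=O)n1nncc1-c1ccoc1`.

Read atom by atom, the drawing is plain. N7 is the azide nitrogen bound to sulfur, N3 stands in the middle of the nitrogen chain, and N8 is its free end. C2 is the alkyne carbon that carries the furan ring, and C4 is the terminal alkyne carbon with its hydrogen. The drawing asks for two new bonds, N7-C2 and N8-C4. They close a five-membered ring of three nitrogens and two carbons, with the methylsulfonyl group on N7 and the furan ring on C2 next to it.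

The forecaster argued that the sulfonyl group should make the azide a fairly good acceptor. The furan ring should make the alkyne a moderately good donor, and that pairing should help the reaction along. Still, the forecaster reasoned that the alkyne would have to bend away from straight and that the azide would have to bend as well. From that balance the forecaster inferred a figure for the electronic barrier above the separated molecules.

The two forming bonds were weighed next by the same reasoning, which was expected to separate them. The forecaster reasoned that C2 should be the harder carbon to reach because it carries the furan ring. It thought that the ring would also stabilise C2 as the carbon that lags. The forecaster inferred that N8-C4 would be the shorter forming bond at the transition state and that N7-C2 would be the longer. The forecaster argued that the step should give off a great deal of energy once the new ring stands. The transition state should then come early, with both forming bonds still long beside their final lengths.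

How high is the climb, and what does the top look like? Unless something else is named, an energy here is an electronic energy at ωB97M-V/def2-TZVP on geometries from B3LYP-D3(BJ)/def2-SVP in the gas phase and a barrier is counted from the separated molecules. The calculation splits the climb at the saddle point into three parts: the 23.3 kcal/mol of electronic energy to distort partner A, the 8.4 kcal/mol of electronic energy to distort partner B and the electronic interaction energy of -18.7 kcal/mol between them add up to the barrier of 13.0 kcal/mol in electronic energy above the separated molecules at B3LYP-D3(BJ)/def2-SVP in the gas phase. The figure for the climb itself is a 20.8 kcal/mol barrier in electronic energy above the separated molecules at ωB97M-V/def2-TZVP//B3LYP-D3(BJ)/def2-SVP in the gas phase. The blind forecast of 17.0 kcal/mol for the barrier in electronic energy above the separated molecules at ωB97M-V/def2-TZVP//B3LYP-D3(BJ)/def2-SVP in the gas phase was 3.8 kcal/mol too low.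

Two further numbers frame that barrier. On the orbitals of the two molecules, the gap from the HOMO of partner A to the LUMO of partner B at B3LYP-D3(BJ)/def2-SVP, 7.7 eV, is larger than the gap from the HOMO of partner B to the LUMO of partner A at B3LYP-D3(BJ)/def2-SVP, 4.3 eV. The step as a whole comes to a reaction energy of -64.0 kcal/mol in electronic energy between the separate, relaxed molecules of the two sides at ωB97M-V/def2-TZVP//B3LYP-D3(BJ)/def2-SVP in the gas phase.

Now the geometry of the top of the climb. The saddle point carries a single imaginary frequency of 418i cm-1. Across the carbon with the furan ring, the optimised structure has an N7-C2 distance of 2.32 Å at the transition state. The forecast of 2.35 Å for N7-C2 was 0.03 Å too long, which counts as a hit. At the terminal carbon, the computed structure has an N8-C4 distance of 2.04 Å. The forecast of 2.15 Å for N8-C4 was 0.11 Å too long, which counts as a hit. The path runs on to an N7-C2 distance of 1.38 Å at the product end of the path and an N8-C4 distance of 1.36 Å.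

How far have the bonds come at the saddle point? By bond order is meant the Wiberg bond order in the IAO basis, by charge the IAO charge, at B3LYP-D3(BJ)/def2-SVP. The new bonds appear as N7-C2 with a bond order of 0.21 at the transition state and N8-C4 with a bond order of 0.38. Within the two molecules the calculation has N7-N3 with a bond order of 1.41, N3-N8 with a bond order of 2.10 and C2-C4 with a bond order of 2.45. N7-C2 stands at 18% of its change in bond order, and N8-C4 stands at 28% of its change in bond order. On average the two forming bonds stand at 23% of their change in bond order. The blind forecast that the transition state would be early holds: the saddle point is early.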